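Bonds to make and break, by atom label, from `C1COC([N+:4]([CH-:7][CH:8]=[CH2:6])=[CH2:2])O1>>C1COC([N:4]2[CH:7]=[CH:8][CH2:6][CH2:2]2)O1`: C2-C6 is the one new bond, the drawing has no bond that breaks outright, and N4-C2, C8-C6 and C7-C8 change order. As drawn, from left to right, this step is a 1,5-electrocyclisation of a C-vinyl azomethine ylide.

The reactant `[CH2:6]=[CH:8][CH-:7][N+:4](=[CH2:2])C1OCCO1` is a neutral molecule drawn with two formal charges: plus on N4, minus on C7. N4 carries three substituents. One is C2, a methylene end held to N4 by a double bond. The second is C7, a carbon with one hydrogen, and this carbon links on to C8. C8 also has one hydrogen and is double-bonded to C6, the second methylene end. C8 and C6 are a vinyl group on C7. The third substituent on N4 is a saturated ring of five atoms, two oxygens and three carbons, attached through the carbon that bears both oxygens. The atoms of that ring carry no labels and stay as drawn in both structures. C2 and C6 bear hydrogens alone beyond their carbon and nitrogen neighbours, and the same goes for C7 and C8.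

The two methylene ends are the atoms that join: C2-C6 forms. N4-C2 drops to a single bond, C8-C6 drops to a single bond, and C7-C8 rises to a double bond. Both formal charges are gone in the product `[CH:8]1=[CH:7][N:4](C2OCCO2)[CH2:2][CH2:6]1`. What is new there is a ring of five atoms, N4, C2, C6, C8 and C7, holding the double bond C7-C8, with N4 neutral on three single bonds and C2 and C6 as adjacent methylene carbons.

On geometries from B3LYP-D3(BJ)/def2-SVP throughout: electronic energies in the gas phase, with barriers from the reactant at its lowest located minimum. This step's barrier is 10.3 kcal/mol at B3LYP-D3(BJ)/def2-SVP and 10.6 kcal/mol at B3LYP-D3(BJ)/def2-TZVP: it moves by +0.3 kcal/mol. Among the 49 steps of its class computed alike the median move is +0.5 kcal/mol; between +0.3 kcal/mol and +1.0 kcal/mol lie eight of ten: this step lies at the lower edge of that span. Between B3LYP-D3(BJ)/def2-SVP and B3LYP-D3(BJ)/def2-TZVP the class's median move is small, +0.5 kcal/mol: on a next step of this class computed alike it is the allowance that counts: 0.5 kcal/mol around the barrier at B3LYP-D3(BJ)/def2-SVP with the median added, as in eight of ten or more of these steps. This step's own sum, 10.8 kcal/mol, misses its barrier at B3LYP-D3(BJ)/def2-TZVP by 0.2 kcal/mol: within the allowance; taken as it is, the barrier at B3LYP-D3(BJ)/def2-SVP misses that at B3LYP-D3(BJ)/def2-TZVP by 0.3 kcal/mol; this step is one of the 49 steps counted.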